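Question: for the step `C[N:2](C)[C:5](=O)C[NH:8][C:9](=O)O>>O=[C:5]1C[NH:8]1.C[N:2](C)[C:9](=O)O`, say which bonds change, follow the path from the reactant end to the product end, and give the height of the barrier.

Start with the groups as drawn in `C[N:2](C)[C:5](=O)C[NH:8][C:9](=O)O`. N2 carries two methyl groups and is bonded to C5, a carbonyl carbon. C5 is joined through a methylene group to N8, which bears one hydrogen. N8 is also bonded to C9, a second carbonyl carbon that carries a hydroxyl group. In the products the two nitrogens have exchanged their carbonyl partners. N2-C9 forms and N8-C5 forms, while N8-C9 breaks and N2-C5 breaks. The new N8-C5 bond closes a three-membered ring made of C5, the methylene carbon and N8, drawn as `O=[C:5]1C[NH:8]1`. The dimethylamino group ends up on C9 in `C[N:2](C)[C:9](=O)O`. The reacting atoms N2, C5, N8 and C9 form a ring of four atoms at the transition state.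

What would one expect from these structures alone? The forecaster reasoned that neither carbonyl carbon would give up its nitrogen unless a nucleophile had already added to it. It reasoned that closing so small a ring should place the products well above the reactant, so the barrier was expected to exceed that of ordinary acyl substitution by a wide margin. The forecaster argued that acyl carbons prefer addition before expulsion, so N8-C5 should change before N2-C5. The forecaster inferred that a transition state leading to a costly product should come late. It pictured the attack on C5 as one stage and expected the move of N2 from C5 to C9 as another, both passing through one transition state.

Now the calculation. Two conventions apply throughout: energies are given in electronic energy at B3LYP-D3(BJ)/def2-SVP in the gas phase, unless something else is named, and a barrier is counted from the minimum at the reactant end of the path, and bond orders are Wiberg bond orders in the IAO basis and charges are IAO charges.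

The place to look near the start of the stretch is the pair of contacts across the four-atom ring, set beside the two bonds that are still to be given up: at 25% of the stretch of the path in which the bonds change the electronic energy at B3LYP-D3(BJ)/def2-SVP in the gas phase is 38.0 kcal/mol above the minimum at the reactant end of the path, with N2-C9 at 2.20 Å (bond order 0.13), N8-C5 at 2.16 Å (0.06), N8-C9 at 1.42 Å (0.99), N2-C5 at 1.42 Å (1.01).

The next thing to ask is where the top of the path lies and what it costs. The path has a barrier in electronic energy above the minimum at the reactant end of the path at B3LYP-D3(BJ)/def2-SVP in the gas phase that comes to 83.6 kcal/mol. On the same geometries the second method yields a barrier in electronic energy above the minimum at the reactant end of the path at ωB97M-V/def2-TZVP//B3LYP-D3(BJ)/def2-SVP in the gas phase that comes to 81.0 kcal/mol. On the height, the blind forecast of 55.0 kcal/mol for the barrier in electronic energy above the minimum at the reactant end of the path at B3LYP-D3(BJ)/def2-SVP in the gas phase came out 28.6 kcal/mol too low. Regarding the place of the saddle point, the blind forecast that the transition state would be late holds: judged by how far the bond changes have come, the transition state is late.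

Do the bonds at N8 change jointly or in turn? The computed bond orders show that along the path N8-C9 and N8-C5 change together. As to the sequence at C5, the blind forecast that N8-C5 would change before N2-C5 along the path stays open: the calculation does not settle it. The forecast that the path would run in two stages holds: the path runs in two stages through a single transition state, with no minimum between them.

What remains is the product end, where the same four distances can be inspected once again, now with the small ring closed and the dimethylamino group attached to its new carbon: at 99% of the stretch of the path in which the bonds change the electronic energy at B3LYP-D3(BJ)/def2-SVP in the gas phase is 57.2 kcal/mol above the minimum at the reactant end of the path, with N2-C9 at 1.38 Å (bond order 1.11), N8-C5 at 1.38 Å (1.07), N8-C9 at 2.58 Å (0.02), N2-C5 at 2.35 Å (0.08).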